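Drawn as `c1c([C:2](=[CH2:7])Cc2ccc(c(OC)c2)OC)ccc(OC)c1.C1CC[CH:3]CC1>>c1c(ccc(OC)c1OC)C[C:2](c1ccc(cc1)OC)[CH2:7][CH:3]1CCCCC1`, the step makes one bond, C7-C3, and breaks none, while C7-C2 becomes a single bond. The change drawn is an attack of a carbon radical at the methylene carbon of a vinyl arene. C7 is the methylene carbon of the substrate and carries two hydrogens and no other group. C2, its partner in the double bond, bears a methoxyphenyl ring and a dimethoxybenzyl group. C3 is the carbon of the cyclohexyl radical that holds the open valence and one hydrogen. In the product the open valence stands on C2, which keeps both of its groups and has C7 as its third carbon neighbour. Two questions arise at the transition state. How far apart do C7 and C3 stand there, and how far has C7-C2 stretched? The optimised structure has a C7-C3 separation of 2.34 Å in the transition state and a C7-C2 distance of 1.36 Å in the transition structure. Beside these numbers stand the two sides of the step. The substrate has C7-C2 measuring 1.33 Å at the path's start, and the product has C7-C2 of length 1.50 Å in the path's last minimum. The new bond in the product shows C7-C3 at 1.54 Å in the path's last minimum. The energies come next. For these, the zero is the complex of both partners, in gas-phase free energy (low modes after Grimme, at 298 K and 1 atm). Both geometries and energies were computed with OrbMol v2, which is a neural network potential. How much energy does the climb to this transition state cost? The computation yields a barrier of 7.3 kcal/mol. And how do the two sides of the step compare? For them the computed value is a reaction energy that comes to -27.7 kcal/mol between the minima at either end. Just one starting arrangement and conformer of the partners was followed. The potential was trained to match ωB97M-V/def2-TZVPD.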